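Reading the groups off the drawing: a para-fluorophenyl ring sits on the carbon end of the ylide, and a stereocentre carrying bromine and a methyl group sits right next to the carbonyl: `Fc1ccc([C:5]#[N+:3][CH2-:8])cc1.C[C@H](Br)[CH:6]=[O:4]>>C[C@H](Br)[C@@H:6]1[C:5](c2ccc(F)cc2)=[N:3][CH2:8][O:4]1`. As drawn, from left to right, this step is a 1,3-dipolar cycloaddition of a nitrile ylide to a carbonyl group.

Left side, two molecules. Note to self, take the ylide atom by atom. C5 carries the para-fluorophenyl ring and is triple-bonded to N3, the atom with the formal plus charge. C8 is the methylene end bonded to N3, and it has the formal minus charge. The partner is an aldehyde, with C6 as its carbonyl carbon and O4 as its oxygen. C6 bears one hydrogen and the bromine-carrying stereocentre.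

Right side, one molecule, with no formal charges anywhere and a five-membered ring holding one oxygen and one nitrogen. Two bonds form. C5-C6 is the new bond between the aryl-bearing end of the ylide and the carbonyl carbon. C8-O4 is the new bond between the methylene end and the carbonyl oxygen. C6-O4 drops to a single bond. The carbon-nitrogen triple bond of the ylide is drawn as a double bond in the ring. C6 is drawn as a new stereocentre on the right, with its hydrogen and the bromine-carrying carbon as its two partners outside the ring.

Geometries, harmonic frequencies and energies are all computed at B3LYP-D3(BJ)/def2-SVP in the gas phase; both reaction energies are taken between the separate, relaxed molecules of the two sides, the reactant side's energy being taken off the product side's; throughout this class two molecules become one; 298.15 K, every species an ideal gas at 1 atm. The correction of this step is +20.0 kcal/mol: its reaction energy is -58.4 kcal/mol in electronic energy and -38.4 kcal/mol in free energy. The entropy term alone comes to +15.7 kcal/mol: the product is one molecule where two moved and turned freely, and that motion is now vibration; zero-point energy and thermal enthalpy make up the other +4.3 kcal/mol of the correction. For the 22,021 computed steps of whatever class in which two molecules become one, the largest with 28 non-hydrogen atoms, the middle one of the corrections is +18.1 kcal/mol; four in five stay between +16.1 kcal/mol and +19.7 kcal/mol; for a similar step of a class not counted here: add 18.1 kcal/mol to its electronic reaction energy; margin 2.0 kcal/mol. That count is mostly of cycloadditions, though, and a whole class of any kind can lie outside its margin, often at about 15 kcal/mol. The 51 steps counted for this class have their median correction at +19.9 kcal/mol, and four in five of the corrections lie between +18.4 kcal/mol and +20.6 kcal/mol; this step's own correction lies inside that range. To estimate the reaction energy in free energy of a further step of this class, add 19.9 kcal/mol to its electronic reaction energy and allow 1.5 kcal/mol, that range's farthest reach from its median; such a margin covers the correction alone and says nothing of how accurate either reaction energy is. For this step the count of molecules alone leads to -40.3 kcal/mol, the calculation to -38.4 kcal/mol: a gap of 1.9 kcal/mol, inside the count's margin of 2.0 kcal/mol. With the class known, -58.4 kcal/mol plus 19.9 kcal/mol comes to -38.5 kcal/mol, which leaves 0.1 kcal/mol to the computed -38.4 kcal/mol, inside the class's margin of 1.5 kcal/mol; here the class's rule comes nearer.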